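Student: How do I get a feeling for the barrier of this rearrangement when I have only the drawings?

Tutor: Let us ask what can be said about this barrier before anything is computed for this molecule. The place to start is the structures. The reactant is `O=[CH:4][N:9](O)N[CH:3]=[O:8]`, an open chain in which N9 carries a hydroxyl group, the formyl carbon C4 and a second nitrogen; that second nitrogen holds the other formyl group, C3 with its oxygen O8. The product is `O=[CH:4][O:8][C@@H:3]1N[N:9]1O`. Compare the two drawings atom by atom. N9-C3 forms, and with the nitrogen between them a three-membered ring closes. C4-O8 forms as well, so the formyl group now hangs on oxygen. N9-C4 breaks. C3-O8 drops to a single bond. The four reacting atoms N9, C3, O8 and C4 make up a ring of four atoms at the transition state.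

With the bond changes in hand, we look for relatives. What makes them one class, and over which reactions are its numbers counted?

The members of the class share this much: N9-C3 and C4-O8 form, N9-C4 breaks, and C3-O8 changes its bond order, from one reactant molecule, in the RGD1 data set, computed anew at B3LYP-D3(BJ)/def2-SVP. Nothing else is shared by rule. The numbers of the class are counted over the 33 reactions of this class from the RGD1 data set that we have computed anew, each with a path of our own that joins its two ends.

Before an energy is named, a convention: energies are given in electronic energy at ωB97M-V/def2-TZVP//B3LYP-D3(BJ)/def2-SVP in the gas phase, unless something else is named, and a barrier is counted from the minimum at the reactant end of the path. The anchor is a median barrier of the class of 67.8 kcal/mol in electronic energy above the minimum at the reactant end of the path. The spread around it is marked by a 10th-percentile barrier of the class of 59.5 kcal/mol.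

How is this turned into a number for our molecule, and how close does it come? Here the class card's estimate of 68.2 kcal/mol for the barrier in electronic energy above the minimum at the reactant end of the path at ωB97M-V/def2-TZVP//B3LYP-D3(BJ)/def2-SVP in the gas phase, made without this reaction, came out 4.4 kcal/mol too high. How much trust does such an estimate earn across the set? Its record is a mean absolute error of 6.2 kcal/mol for the card's own estimate of the barrier in electronic energy (the median of the other members), each member left out in turn, and for 15% of the members the left-out estimate lies within two kcal/mol of the calculated barrier.

Now the molecule's own energies. The path through the saddle point yields a 63.8 kcal/mol barrier in electronic energy above the minimum at the reactant end of the path at ωB97M-V/def2-TZVP//B3LYP-D3(BJ)/def2-SVP in the gas phase. Across the whole step the calculation finds a reaction energy of 25.1 kcal/mol in electronic energy between the minima at the two ends of the path at ωB97M-V/def2-TZVP//B3LYP-D3(BJ)/def2-SVP in the gas phase.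

The same game can be played with the geometry. What lengths do the relatives show at their saddle points? Among them one meets a median C4-O8 length of 1.81 Å at the transition states of the class, a 90th-percentile C4-O8 length of 1.90 Å and a 10th-percentile N9-C4 length of 1.60 Å. For the ring-closing bond, the class card's estimate of 1.49 Å for N9-C3 at the transition state, made without this reaction, came out 0.01 Å too long. For the bond to oxygen, the class card's estimate of 1.81 Å for C4-O8 at the transition state, made without this reaction, came out 0.04 Å too short. For the breaking bond, the class card's estimate of 1.72 Å for N9-C4 at the transition state, made without this reaction, came out exactly right. The optimised saddle point of this reaction has 1.48 Å for N9-C3 and 1.85 Å for C4-O8 and 1.72 Å for N9-C4 at the transition state.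

Lengths alone do not tell how far a bond has changed, and for that another measure is needed: by bond order is meant the Wiberg bond order in the IAO basis, at B3LYP-D3(BJ)/def2-SVP. Which of the new bonds has come further? By that measure, at the transition state, C4-O8 is less advanced than N9-C3. And how does the ring-closing bond stand against the breaking one? Again by bond order, at the transition state, N9-C4 is less advanced than N9-C3. Where along the path does the summit lie? In the calculation, the saddle point is central.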